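Which bonds have to be made and broken in `FC(F)(F)/[C:8](=[CH:3]/[C:7](c1ccccc1)=[O:1])[O:6][SiH3:5]>>FC(F)(F)[C:8](/[CH:3]=[C:7](/c1ccccc1)[O:1][SiH3:5])=[O:6]`? Made is O1-Si5, broken is O6-Si5, and those two are the bonds that appear and vanish as drawn; the other changes are changes of order. The step drawn here, read from left to right, is a 1,5-shift of a silyl group between the two oxygens of a silyl enol ether of a 1,3-dicarbonyl compound.

Let us go through the reactant, `[O:1]=[C:7](/[CH:3]=[C:8](\[O:6][SiH3:5])C(F)(F)F)c1ccccc1`, atom by atom. What does C8 carry? You find the trifluoromethyl group on it, the oxygen O6, and a double bond to C3. O6 in turn carries the silyl group, and Si5 bears three hydrogens besides O6. C3 has one hydrogen, the double bond to C8, and a single bond to C7. And C7? It carries a phenyl ring and a double bond to the carbonyl oxygen O1, which has no bond to silicon. You can trace the chain that links the two oxygens: O6, C8, C3, C7, O1, with three carbons between them.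

What has to happen along that chain when silicon changes oxygen? C7-C3 rises to a double bond, and C3-C8 drops to a single bond. C8-O6 rises to a double bond, and O1-C7 drops to a single bond. What is new in the product, `[O:6]=[C:8](/[CH:3]=[C:7](\[O:1][SiH3:5])c1ccccc1)C(F)(F)F`? C8 now bears the trifluoromethyl group and a carbonyl oxygen, O6, while C7 bears the phenyl ring and O1 with the silyl group on it. C3 keeps its one hydrogen.

The geometries come from B3LYP-D3(BJ)/def2-SVP; the barriers, electronic energies in the gas phase, count from the reactant at its lowest located minimum. This step's barrier reads 6.0 kcal/mol at B3LYP-D3(BJ)/def2-SVP and 6.5 kcal/mol at ωB97M-V/def2-TZVP, a move by +0.5 kcal/mol. In its class, 96 steps computed alike, the same change comes to +0.1 kcal/mol in the median and to between -0.4 kcal/mol and +0.6 kcal/mol in eight of ten: this step lies inside that span. The class's median move, +0.1 kcal/mol, is small: what counts on a next step of this class computed alike is the allowance: the barrier at B3LYP-D3(BJ)/def2-SVP with the median added came within 0.5 kcal/mol of the barrier at ωB97M-V/def2-TZVP in eight of ten or more of these steps. For this step the sum is 6.1 kcal/mol and the barrier at ωB97M-V/def2-TZVP 6.5 kcal/mol: 0.4 kcal/mol apart, within the allowance; taken as it is, the barrier at B3LYP-D3(BJ)/def2-SVP misses that at ωB97M-V/def2-TZVP by 0.5 kcal/mol; this step is itself among the 96 steps counted.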